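What can be read off the drawing before any number is asked for? The reactant `C=[C:4]=[CH:1][N:6]=[C:7](C)C` is an open chain. C7 carries two methyl groups and is doubly bonded to N6. N6 is singly bonded to C1, which bears one hydrogen. C1 is doubly bonded to C4, and C4 holds a second double bond to a terminal methylene carbon. In the product `C=[C:4]1[CH:1]=[N:6][C:7]1(C)C` the chain has become a ring of four atoms, with the methylene group left outside the ring on C4 and both methyl groups still on C7. The new bond is C7-C4, which forms. C1-C4 drops to a single bond, C1-N6 rises to a double bond, and C7-N6 drops to a single bond. No atom leaves and no formal charge appears.

What would one expect from this alone? The forecaster reasoned that only one bond forms and that its formation is coupled to the twisting of the two chain ends. It therefore expected a smooth climb to one saddle point and a descent to the ring, with no hidden intermediate. The forecaster judged the small ring to be no more stable than the open chain, and it concluded that the transition state should lie late. For the height, the forecaster thought that the cost of the four-membered ring would be eased by the cumulated double bonds and by the two methyl groups on C7.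

Two conventions have to be known before the path can be followed. On energies: unless something else is named, an energy here is an electronic energy at B3LYP-D3(BJ)/def2-SVP in the gas phase, and a barrier is counted from the minimum at the reactant end of the path. On bonding: bond orders are Wiberg bond orders in the IAO basis.

Where do C7 and C4 stand near the start of the stretch, and what has been paid there? The calculation gives this answer: 4% into the stretch of the path in which the bonds change, the electronic energy at B3LYP-D3(BJ)/def2-SVP in the gas phase stands at 24.2 kcal/mol above the minimum at the reactant end of the path; C7-C4 is 2.50 Å long (bond order 0.12).

Where does the top of the profile lie? According to the calculation, the transition state lies at 43% of the stretch of the path in which the bonds change. On its position: the blind forecast that the transition state would be late does not hold: judged by how far the bond changes have come, the transition state is central.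

How high is that top? The calculation gives a barrier of 36.5 kcal/mol in electronic energy above the minimum at the reactant end of the path at B3LYP-D3(BJ)/def2-SVP in the gas phase. A second functional on the same geometry gives a barrier of 36.8 kcal/mol in electronic energy above the minimum at the reactant end of the path at ωB97M-V/def2-TZVP//B3LYP-D3(BJ)/def2-SVP in the gas phase. On the height: the blind forecast of 32.0 kcal/mol for the barrier in electronic energy above the minimum at the reactant end of the path at B3LYP-D3(BJ)/def2-SVP in the gas phase came out 4.5 kcal/mol too low.

What remains to be looked at is the new bond on the product side of the saddle point, and the energy that goes with it. There, 74% into the stretch of the path in which the bonds change, the electronic energy at B3LYP-D3(BJ)/def2-SVP in the gas phase stands at 24.8 kcal/mol above the minimum at the reactant end of the path; C7-C4 is 1.91 Å long (bond order 0.78).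

One question is left, namely how many stages the path has. On the shape of the path: the blind forecast that the path would run in one stage holds: the path runs in one stage.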